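`N#Cc1ccc(/[N:8]=[CH:9]/[C:6]2=[C:7]([CH3:5])CCC2)cc1>>N#Cc1ccc([NH:8]/[CH:9]=[C:6]2/CCC[C:7]2=[CH2:5])cc1`

`C1CC(/[N:8]=[CH:9]/[C:6]2=[C:7]([CH3:5])CCC2)C1>>C1CC([NH:8]/[CH:9]=[C:6]2/CCC[C:7]2=[CH2:5])C1`

Read from left to right, both reactions drawn here are of one class: each is a [1,5] sigmatropic shift of hydrogen from a methyl group, cis to the imine carbon and facing the lone pair of nitrogen, to the nitrogen of a 1-azadiene, giving a dienamine.

The single change between the two structures is the group on N8: a 4-cyanophenyl group in the 4-cyanophenyl member, a cyclobutyl group in the cyclobutyl member. In the 4-cyanophenyl member, that group is a benzene ring with a cyano group opposite its point of attachment. In the cyclobutyl member, it is a saturated ring of four carbons, attached through one of them. The rest of the two reactants is identical. Each reactant is an imine conjugated with a ring alkene: a ring of five carbons carries a methyl group on one alkene carbon and the imine carbon on the other. By label, C7 bears the methyl carbon C5, C6 bears C9, and C9 is double-bonded to N8. H5 is one of the hydrogens on C5. In both reactions, H5-C5 breaks and H5-N8 forms, so H5 passes from carbon to nitrogen. C7-C6 drops to a single bond and C9-N8 drops to a single bond. C6-C9 rises to a double bond and C5-C7 rises to a double bond. The changed group stands directly on N8, an atom that gains a bond in the reaction. Each product has an N-H nitrogen carrying that group and C9. Its carbocycle keeps all five carbons and now has a double bond leaving the ring at each of two neighbouring ring carbons.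

A gap is called only where it is larger than 1.0 kcal/mol; the zero of both barriers is the reactant at its lowest located minimum; the kind of energy and the medium stay the same throughout: electronic energy, in the gas phase; the geometries come from B3LYP-D3(BJ)/def2-SVP for both levels.

The 4-cyanophenyl member comes to a barrier of 29.6 kcal/mol at B3LYP/def2-SVP, the cyclobutyl member to one of 30.7 kcal/mol: the 4-cyanophenyl member has the lower barrier, by 1.1 kcal/mol.

At B3LYP-D3(BJ)/def2-SVP, the 4-cyanophenyl member has a barrier of 28.5 kcal/mol and the cyclobutyl member one of 29.4 kcal/mol; at 0.9 kcal/mol apart the two are too close to call.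

Going from B3LYP/def2-SVP to B3LYP-D3(BJ)/def2-SVP, the barrier of the 4-cyanophenyl member moves by -1.1 kcal/mol, that of the cyclobutyl member by -1.3 kcal/mol; the gap, the cyclobutyl member's barrier less the 4-cyanophenyl member's, goes from +1.1 kcal/mol to +0.9 kcal/mol: a move of 0.2 kcal/mol.

Over 97 counted pairs, made of 87 reactions of this class, a single barrier moves by a median of 0.8 kcal/mol, the gap of a pair by a median of 0.3 kcal/mol, signs left aside; eight of ten gaps stay within 0.6 kcal/mol; counted over the 64 pairs whose gap is called at B3LYP/def2-SVP: the same order at B3LYP-D3(BJ)/def2-SVP in 61, the other order in none, too close to call in 3; this pair is one of those counted.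

With a further pair of the class in view, what the gap is at B3LYP/def2-SVP serves as the estimate at B3LYP-D3(BJ)/def2-SVP, and eight of ten stay within 0.6 kcal/mol of that; a single barrier is another matter: its median move, 0.8 kcal/mol, is at least twice the gap's, 0.3 kcal/mol; the 0.6 kcal/mol comes from the spread of the gaps' moves and says nothing of the error of either level.

This pair's own move of the gap, 0.2 kcal/mol, lies within the 0.6 kcal/mol that covers eight cases of ten; and the order that is called at B3LYP/def2-SVP cannot be called at B3LYP-D3(BJ)/def2-SVP.

How often such an estimate holds was counted on some computed cases of the class; for further cases it may hold less often.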